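Look at what sits on the reacting atoms in `[CH2:2]=[CH:1]CN(c1c(cc(C(C)C)c[c:7]1)N1CCN(c2nccs2)CC1)C(=O)c1cccnc1>>c1csc(N2CCN(CC2)c2cc(c[c:7]3[CH2:2][CH:1]CN(C(=O)c4cccnc4)c23)C(C)C)n1`. C7 is a ring carbon that carries the unpaired electron, and it stands next to the ring carbon bearing the amide nitrogen. That nitrogen carries the allyl group, with C1 as its inner alkene carbon and C2 as its terminal one. It also carries a carbonyl group bearing a pyridine ring. On the other side of the nitrogen-bearing ring carbon stands the piperazine ring.

What has to change? C2-C7 forms, and C2-C1 becomes a single bond. In kind, the step is an attack of an aryl radical on an allyl group that makes a six-membered ring.

What would you expect from the structures alone? The forecaster reasoned that an aryl radical should be very reactive because its unpaired electron sits in an in-plane orbital. It argued that trading a pi bond for a strong carbon-carbon sigma bond should make the intrinsic barrier small and the transition state early. The forecaster also reasoned that the short link through the nitrogen and the methylene group would make the approach awkward. It expected the twisted aryl ring to force the nitrogen substituents to rotate, and that this should raise the barrier. The forecaster concluded that the forming C2-C7 bond should remain long at the transition state.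

How long are the two bonds there? The optimised transition state has C2-C7 at 2.35 Å at the saddle, alongside a C2-C1 distance of 1.34 Å in the transition structure. For comparison, the reactant has C2-C1 at 1.32 Å at the reactant end. The product has C2-C1 at 1.49 Å at the end of the path and a C2-C7 distance of 1.51 Å at the path's product end. The blind forecast of 2.30 Å for C2-C7 in the transition structure turned out 0.05 Å too short.

Now, what is the barrier? For the energies, note that barriers count from the minimum on the reactant side, as gas-phase electronic energy. OrbMol v2 (a neural network potential) gave both energies and geometries. The computation finds a 4.5 kcal/mol barrier. The blind forecast of 8.0 kcal/mol for the barrier ended up 3.5 kcal/mol too high. One initial conformer underlies the barrier.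

And where does the step finish? The product side comes with a reaction energy of -39.3 kcal/mol, between the path's two minima. The potential was trained to match ωB97M-V/def2-TZVPD.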